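At the reactant end of the path stand two separate molecules, each with its bonds as drawn, and the whole step reads `CC/[CH:9]=[N+:3](/C)[CH2-:2].C/[CH:5]=[CH:7]/CO>>CC[C@H:9]1[N:3](C)[CH2:2][C@@H:7](CO)[C@@H:5]1C`.

On the left, C9 carries an ethyl group and is double-bonded to N3. N3 bears the formal positive charge and holds a methyl group as well as C2, a methylene end with the formal negative charge. In the alkene, C5 carries a methyl group, C7 carries a hydroxymethyl group, and a double bond joins C5 and C7.

As drawn, from left to right, this step is a 1,3-dipolar cycloaddition of an azomethine ylide to an alkene.

The product on the right is drawn with no formal charges and holds a ring of five atoms: C9, N3, C2, C7 and C5. Every substituent named so far stays on its atom. Two bonds form, C9-C5 and C2-C7. C9-N3 drops to a single bond, and C5-C7 drops to a single bond. The arrangement treated here is endo, with the methyl group as the reference group. The drawing names the bonds and leaves the path open, so the open matters are best taken one at a time.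

For everything along this path, here the level is B3LYP-D3(BJ)/def2-SVP in the gas phase, energies are told in electronic energy and a barrier is measured from the complex of the two partners, save where something else is named. For C9-C5 and C2-C7, bond orders are Wiberg bond orders in the IAO basis.

Where on the path does the transition state lie? 36% of the stretch of the path in which the bonds change lies before the transition state.

How far have the two forming bonds come there? Early or late is judged here by the bond orders: on average the two forming bonds have come 24% of their way at the transition state (early under 40%, late over 60%), which makes it early; the place on the way, in per cent of the stretch, is a second measure. The atoms to look at are C9 with C5, then C2 with C7: 36% of the way along the stretch of the path in which the bonds change, the electronic energy at B3LYP-D3(BJ)/def2-SVP in the gas phase lies 4.0 kcal/mol above the complex of the two partners; C9-C5 measures 2.46 Å (bond order 0.25), C2-C7 measures 2.50 Å (0.24).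

How high does the transition state stand? The calculation gives a 4.0 kcal/mol barrier above the complex of the two partners, in electronic energy at B3LYP-D3(BJ)/def2-SVP in the gas phase. Beside this value stands a 6.0 kcal/mol barrier above the complex of the two partners, in electronic energy at ωB97M-V/def2-TZVP//B3LYP-D3(BJ)/def2-SVP in the gas phase.

Do C9-C5 and C2-C7 change together, or one after the other? Along the path C9-C5 and C2-C7 change together. C9-C5 and C2-C7 are about equally far along at the transition state. C9-C5 is half changed at 55% of the stretch of the path in which the bonds change, and C2-C7 is half changed at 56% of that stretch. The path has a single stage.

The next point again concerns C9 with C5 and C2 with C7: 100% of the way along the stretch of the path in which the bonds change, the electronic energy at B3LYP-D3(BJ)/def2-SVP in the gas phase lies 45.5 kcal/mol below the complex of the two partners; C9-C5 measures 1.67 Å (bond order 0.93), C2-C7 measures 1.66 Å (0.93).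

The point at 100% of that stretch is not the path's end: its energy stands 12.9 kcal/mol above the minimum at the product end of the path. The path as drawn carries a -58.4 kcal/mol reaction energy between the minima at the two ends of the path, in electronic energy at B3LYP-D3(BJ)/def2-SVP in the gas phase.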